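`C/[N+:9]([CH2-:7])=[CH:2]\C#N.CC(C)(C)[C:6]#[CH:8]>>CC(C)(C)[C:6]1=[CH:8][CH2:7][N:9](C)[C@@H:2]1C#N`

`C/[N+:9]([CH2-:7])=[CH:2]\C#N.FC(F)(F)[C:6]#[CH:8]>>C[N:9]1[CH2:7][CH:8]=[C:6](C(F)(F)F)[C@@H:2]1C#N`

One class holds both reactions shown: taken from left to right as drawn, either one is a 1,3-dipolar cycloaddition of an azomethine ylide to an alkyne.

The single change between the two reactions lies on C6 of the alkyne: the tert-butyl member carries a tert-butyl group there, the trifluoromethyl member a trifluoromethyl group. On the left-hand side of each reaction stand two separate molecules. One is the azomethine ylide, in which N9 bears a methyl group and a formal positive charge; it is joined to the methylene carbon C7, which has a formal negative charge, and double-bonded to C2, which carries a cyano group. The other is a terminal alkyne, with a hydrogen on C8 and the varied group on C6. On the right-hand side stands one molecule with no formal charges, a five-membered ring of C2, C6, C8, C7 and N9. Two bonds are new in it: C2-C6 forms and C7-C8 forms. The triple bond C6-C8 of the alkyne is a double bond in the ring, and the double bond from the ylide nitrogen to the cyano-bearing carbon is a single bond. No link between two atoms is gone. The varied group sits on C6 on both sides, directly on an atom whose bonds change: C6 is one end of C2-C6 and of C6-C8.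

A difference of 1.0 kcal/mol or less is too close to call; above that, the lower reaction energy is the more negative or less positive one; reactants and products keep the structures optimised at B3LYP-D3(BJ)/def2-SVP, at whichever level their energy is computed; both reaction energies are defined alike: the difference between the separate, relaxed molecules of the two sides, with the left-hand side subtracted; gas phase and electronic energy are common to the four reaction energies.

The tert-butyl member's reaction energy at B3LYP-D3(BJ)/def2-SVP amounts to -72.7 kcal/mol, the trifluoromethyl member's to -79.6 kcal/mol, so that the trifluoromethyl member lies 6.9 kcal/mol lower.

For the reaction energy at ωB97M-V/def2-TZVP the calculation returns -77.1 kcal/mol for the tert-butyl member and -83.4 kcal/mol for the trifluoromethyl member; the trifluoromethyl member's reaction energy is the lower of the two, by 6.3 kcal/mol.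

Subtracting the tert-butyl member's reaction energy from the trifluoromethyl member's gives the energy of a formal exchange: the trifluoromethyl member's reaction forwards, the tert-butyl member's backwards.

On going from B3LYP-D3(BJ)/def2-SVP to ωB97M-V/def2-TZVP the reaction energy of the tert-butyl member shifts by -4.4 kcal/mol, the one of the trifluoromethyl member by -3.8 kcal/mol; that takes the difference from -6.9 kcal/mol to -6.3 kcal/mol: a change of 0.6 kcal/mol.

From 374 reactions of this class 545 pairs were formed and counted: 0.8 kcal/mol is the median size of a difference's change, 3.6 kcal/mol that of a reaction energy's shift; in eight pairs out of ten the change is 1.9 kcal/mol or less; 468 pairs can be ranked at B3LYP-D3(BJ)/def2-SVP, and at ωB97M-V/def2-TZVP the ranking is unchanged in 447, reversed in none and lost, as too close, in 21; that count includes this pair.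

For one more pair from the class, the difference at B3LYP-D3(BJ)/def2-SVP is kept as the estimate at ωB97M-V/def2-TZVP, with 1.9 kcal/mol either way covering eight cases out of ten; the ranking is kept in 447 of 468 ranked pairs; for a single reaction energy the median shift is 3.6 kcal/mol, two times the difference's 0.8 kcal/mol or more; the accuracy of either level is not what these counts test.

This pair's own difference changes by 0.6 kcal/mol between the two settings, within the rule's 1.9 kcal/mol; the trifluoromethyl member stays the lower member, at B3LYP-D3(BJ)/def2-SVP and at ωB97M-V/def2-TZVP.

How often such an estimate holds was counted on some computed cases of the class; for further cases it may hold less often.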